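`C[N:4]=[N+:3]=[N-:5].CC(=O)OCC[C:7]#[CH:2]>>CC(=O)OCC[c:7]1[n:5][n:3][n:4](C)[cH:2]1`

`C=C[N:4]=[N+:3]=[N-:5].CC(=O)OCC[C:7]#[CH:2]>>C=C[n:4]1[n:3][n:5][c:7](CCOC(C)=O)[cH:2]1`

One class holds both reactions shown: taken from left to right as drawn, either one is a 1,3-dipolar cycloaddition of an azide to an alkyne.

The one change between the two structures: the methyl member has a methyl group on N4, and the vinyl member has a vinyl group on N4. The rest of the drawing is shared, and these notes take both reactions at once. Left-hand side, two molecules: the azide, a chain of three nitrogens N4, N3, N5 with a positive formal charge on N3 and a negative one on N5; and the alkyne, with a hydrogen on C2 and, on C7, a two-carbon chain ending in an acetate ester. Right-hand side, one molecule: a five-membered ring of N4, N3, N5, C7 and C2, a triazole, with the formal charges gone. New on the right-hand side are N4-C2 and N5-C7. Nothing breaks as drawn: C2-C7 is a triple bond in the alkyne and a ring bond in the triazole, and N3-N4 and N3-N5 are double bonds in the azide and ring bonds in the triazole. The group stands directly on N4 on both sides, and N4 is one end of the new bond N4-C2. In the vinyl member, the double bond of that group starts at the carbon bonded to N4, on both sides.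

Two reaction energies within 1.0 kcal/mol of each other are too close to call; otherwise the more negative one is named as the lower; neither the level nor the medium changes: each number is a reaction energy at B3LYP-D3(BJ)/def2-SVP in the gas phase; the same structures, optimised at B3LYP-D3(BJ)/def2-SVP, are used for both kinds of energy, and the harmonic frequencies come from that level; both reaction energies are defined alike: the difference between the separate, relaxed molecules of the two sides, with the left-hand side subtracted; each free energy is that of ideal gases at 1 atm and 298.15 K; both reactions join two molecules into one; the entropy lost with the free motion of two molecules enters only the free energy, with a plus sign.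

In electronic energy the reaction energy of the methyl member is -76.5 kcal/mol and that of the vinyl member -73.3 kcal/mol; the methyl member's reaction energy is the lower of the two, by 3.2 kcal/mol.

In free energy the methyl member shows a reaction energy of -57.6 kcal/mol, the vinyl member one of -54.5 kcal/mol; the two differ by 3.1 kcal/mol, with the methyl member the lower.

On paper, the vinyl member's reaction forwards and the methyl member's backwards add up to an exchange, whose energy is the vinyl member's reaction energy less the methyl member's.

Between electronic energy and free energy the shifts in reaction energy are +18.9 kcal/mol for the methyl member, +18.8 kcal/mol for the vinyl member: the difference goes from +3.2 kcal/mol to +3.1 kcal/mol, a change of 0.1 kcal/mol.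

From 327 reactions of this class 420 pairs were formed and counted: the median sizes are 18.2 kcal/mol for the shift of a reaction energy and 0.4 kcal/mol for the change of a difference; in eight pairs out of ten the change stays at 0.8 kcal/mol or less; 264 pairs can be ranked in electronic energy, and in free energy the ranking is unchanged in 225, reversed in none and lost, as too close, in 39; this pair was itself counted.

In the case of one more pair from this class, the difference in free energy can be put equal to the one in electronic energy, a rule that is off by 0.8 kcal/mol or less eight times out of ten; the lower member stays the lower in 225 of 264 pairs that can be ranked; single reaction energies are shifted at least twice as much, 18.2 kcal/mol against 0.4 kcal/mol in the median; the 0.8 kcal/mol reflects how the differences scatter, not how accurate the harmonic treatment is.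

Carried over unchanged, this pair's difference would be off by 0.1 kcal/mol, within the 0.8 kcal/mol allowed; in electronic energy as in free energy, the lower reaction energy belongs to the methyl member.

How often such an estimate holds was counted on some computed cases of the class; for further cases it may hold less often.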